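Start with the groups at the reacting atoms, which you can read straight off the drawing: `COC(=O)[N-:7][N+:5](C)=[CH2:6].CO[C:3]#[C:4]C>>COC(=O)[N:7]1[N:5](C)[CH2:6][C:3](OC)=[C:4]1C`. What sits on N7? A methoxycarbonyl group, joined through its carbonyl carbon, and N7 carries a formal negative charge. What sits on N5? A methyl group, and N5 carries a formal positive charge. C6 is a methylene carbon with two hydrogens, double-bonded to N5. In the other molecule, C3 carries a methoxy group, joined through its oxygen, and C4 carries a methyl group, with a triple bond between C3 and C4. The step drawn here, read from left to right, is a 1,3-dipolar cycloaddition of an azomethine imine to an alkyne.

So what does the azomethine imine offer? A chain of three atoms, N7, N5 and C6, with N5 in the middle. And the alkyne? Two atoms, C3 and C4. Which ends meet which? Read the product: C6 is now bonded to C3, and N7 is bonded to C4. Two bonds form, then: C6-C3 and N7-C4, in the same step. That places the methylene carbon next to the carbon with the methoxy group, and the nitrogen with the methoxycarbonyl group next to the carbon with the methyl group.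

What happens to the multiple bonds? C6-N5 drops to a single bond, and C3-C4 drops to a double bond. Does anything break outright? Nothing does: the bond between the two nitrogens stays in place, and each group you met stays on its atom. The formal charges on N7 and N5 are gone in the product, which is neutral at every atom as drawn. Now count the atoms of the new ring in the product: it has five, two nitrogens bonded to each other and three carbons. Walk around it from N7: N5 with its methyl group, C6 as a methylene group, C3 with its methoxy group, C4 with its methyl group, and back to N7 with its methoxycarbonyl group.

How far a bond has come means the share that it has made of its change in Wiberg bond order between the path's two ends; energies are electronic, at B3LYP-D3(BJ)/def2-SVP, in the gas phase, counted from the complex of the two partners. The step has a barrier of 10.5 kcal/mol and a reaction energy of -60.9 kcal/mol. At the saddle point C6-C3 measures 2.17 Å (bond order 0.30) and N7-C4 measures 2.50 Å (bond order 0.18). 24%: so far, on the mean, the two forming bonds have come at the saddle point; over 57 steps of the class, computed alike, the median is 24%, and the middle eight tenths run from 23% to 26%: this step lies at that median. Cut in two at their median reaction energy, -58.7 kcal/mol, these steps part so: the more downhill half has its saddle points at a median of 24%, the other half at 25%: in this class the two halves do not part clearly; this step is of the more downhill half. The 87 classes computed alike, cut in three by their median reaction energies: in the most downhill third (-107.9 kcal/mol to -31.5 kcal/mol) the classes' saddle points lie at a median of 27%, in the middle third at 39%, in the third at the uphill end (-9.5 kcal/mol to +39.7 kcal/mol) at 51%; this step's class, at -58.7 kcal/mol, is of the first third; for related steps textbooks know this direction, the more downhill the earlier the saddle point, as the Hammond postulate.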